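`N#CC[C:2]1=[CH:6][CH2:5][S:3](=O)(=O)[C@@H:7]1c1ccccc1`

Let us start with what both reactions share. We have a five-membered ring of S3, C5, C6, C2 and C7, with two oxygens on S3, a phenyl group on C7 and a double bond between C2 and C6. In both reactions C5-S3 and C7-S3 break and sulfur dioxide leaves the ring. C5-C6 rises to a double bond, C2-C7 rises to a double bond, and C6-C2 drops to a single bond, which leaves an open-chain diene.

One thing differs, the group on C2. It is cyanomethyl in `N#CC[C:2]1=[CH:6][CH2:5][S:3](=O)(=O)[C@@H:7]1c1ccccc1` and oxazol-2-yl in `O=[S:3]1(=O)[CH2:5][CH:6]=[C:2](c2ncco2)[C@@H:7]1c1ccccc1`. C2 keeps all three of its neighbours, but it stands in two of the bonds that change order, and it is joined directly to C7, an atom that loses its bond to S3. C5 stands two bonds from C2, by way of C6.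

What does the change of group do to the barrier? Does it touch C7-S3 beside the group, C5-S3 across the ring, or both?

For the energies, unless something else is named, an energy here is an electronic energy at ωB97M-V/def2-TZVP on geometries from B3LYP-D3(BJ)/def2-SVP in the gas phase, and a barrier is counted from the reactant at its lowest located minimum. In the calculation, going from the oxazol-2-yl member to the cyanomethyl member raises the barrier in electronic energy above the reactant at its lowest located minimum at ωB97M-V/def2-TZVP//B3LYP-D3(BJ)/def2-SVP in the gas phase by 1.9 kcal/mol, from 34.0 kcal/mol to 35.9 kcal/mol.

Now we look at the two saddle points, one bond at a time. For what follows, by bond order is meant the Wiberg bond order in the IAO basis, by charge the IAO charge, at B3LYP-D3(BJ)/def2-SVP. We begin with the bond on the neighbour of C2, and we ask how long it is in each member. C7-S3 at the transition state of the oxazol-2-yl member, 2.29 Å, is shorter than that bond at the transition state of the cyanomethyl member, 2.36 Å. Then we cross the ring to the other bond at S3. C5-S3 at the transition state of the cyanomethyl member, 2.33 Å, is shorter than that bond at the transition state of the oxazol-2-yl member, 2.39 Å.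

How do the two bonds stand against each other inside each member? For the cyanomethyl case, at the transition state of the cyanomethyl member, C7-S3 and C5-S3 are about equally far along. For the oxazol-2-yl case, C5-S3 at the transition state of the oxazol-2-yl member, 2.39 Å, is longer than C7-S3, 2.29 Å.

Where along the path do the two saddle points lie? The transition state is central in both members.

What about the atoms that lose bonds? The two members are about the same in the charge on C5, the charge on C7 and the charge on S3, all at the transition state.

Then we go to the end of the step, with the diene and sulfur dioxide apart. In the calculation, the reaction energy in electronic energy between the separate, relaxed molecules of the two sides at ωB97M-V/def2-TZVP//B3LYP-D3(BJ)/def2-SVP in the gas phase for the oxazol-2-yl member, 18.6 kcal/mol, and that for the cyanomethyl member, 17.7 kcal/mol, are about the same.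

Does the C5-S3 distance at the transition state go along with the barrier in this pair?

In this pair the lower barrier in electronic energy above the reactant at its lowest located minimum at ωB97M-V/def2-TZVP//B3LYP-D3(BJ)/def2-SVP in the gas phase goes with the longer C5-S3 distance at the transition state.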